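Student: When the carbonyl group of `O=CO` adds across the triple bond of `NC#CO`, which of the two new bonds is made first, and how high is the climb?

Start with what the drawings show. In `O[CH:6]=[O:2]` the carbon C6 carries a hydrogen and a hydroxyl group and is doubly bonded to O2. In `N[C:4]#[C:3]O` the triple bond runs between C3 and C4. C4 bears the amino group and C3 bears a hydroxyl group. The product `N[C:4]1=[C:3](O)[O:2][CH:6]1O` is a ring of four atoms: C4, C3, O2 and C6. Two bonds are new in it. C4-C6 forms, and C3-O2 forms. In the same step C6-O2 drops to a single bond, and C3-C4 drops to a double bond. The reacting atoms make up a ring of four atoms at the transition state as well.

What would one expect from these structures alone? The forecaster reasoned that an even union of a carbonyl group with a triple bond should be disfavoured, so that the path would be uneven and marked by charge separation. It reasoned that the hydroxyl group on C3 should make C4 the attacking carbon, and that C4 would reach for C6 at the outset. The forecaster pictured O2 then carrying negative charge and C3 positive charge, with O2 expected to swing onto C3 in a second stage beyond the one transition state. The forecaster thought that the amino group should be the stronger donor and that this way of joining would work against it. It also judged that the carbonyl group of an acid should be a poor partner for attack, so the barrier was expected to stay high despite the two donor groups. With one bond made and the other still open, the transition state should sit in the middle of the path.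

Now follow the path itself. Two conventions are needed: by bond order is meant the Wiberg bond order in the IAO basis, by charge the IAO charge, and what follows is electronic energy at B3LYP-D3(BJ)/def2-SVP in the gas phase wherever nothing else is named, with each barrier counted from the complex of the two partners.

Look at the two open contacts partway up the climb: 24% into the stretch of the path in which the bonds change, the electronic energy at B3LYP-D3(BJ)/def2-SVP in the gas phase stands at 38.2 kcal/mol above the complex of the two partners; C4-C6 is 1.92 Å long (bond order 0.32), C3-O2 is 2.45 Å long (0.04). On the sequence: the blind forecast that C4-C6 would change before C3-O2 along the path holds: along the path C4-C6 changes before C3-O2.

Where is the top? The calculation gives a barrier of 47.8 kcal/mol in electronic energy above the complex of the two partners at B3LYP-D3(BJ)/def2-SVP in the gas phase. Beside it stands a barrier of 48.3 kcal/mol in electronic energy above the complex of the two partners at ωB97M-V/def2-TZVP//B3LYP-D3(BJ)/def2-SVP in the gas phase. On the height: the blind forecast of 32.0 kcal/mol for the barrier in electronic energy above the complex of the two partners at B3LYP-D3(BJ)/def2-SVP in the gas phase came out 15.8 kcal/mol too low. On the place of the top: the blind forecast that the transition state would be central holds: judged by how far the bond changes have come, the transition state is central.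

Next look at the closed ring at the product end: 100% into the stretch of the path in which the bonds change, the electronic energy at B3LYP-D3(BJ)/def2-SVP in the gas phase stands at 2.0 kcal/mol above the complex of the two partners; C4-C6 is 1.49 Å long (bond order 0.96), C3-O2 is 1.43 Å long (0.92).

Is there a pause between the making of the two bonds? On the course of the path: the blind forecast that the path would run in two stages does not hold: the path has a single stage.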